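For `C[Si:6](C)(C)[O:5]/[CH:9]=[CH:3]\[C:2](c1ccoc1)=[O:8]>>C[Si:6](C)(C)[O:8]/[C:2](c1ccoc1)=[CH:3]\[CH:9]=[O:5]`, the bond to be made is O8-Si6 and the bond to be broken is O5-Si6. The step drawn here, read from left to right, is a 1,5-shift of a silyl group between the two oxygens of a silyl enol ether of a 1,3-dicarbonyl compound. The reactant is a single molecule whose reacting part is an open chain. Its silicon atom, Si6, carries three methyl groups and one oxygen, O5. O5 is joined to C9, a carbon that bears one hydrogen, and C9 is doubly bonded to C3, which also bears one hydrogen. As drawn, O5 and C2 stand on the same side of this double bond. C3 is singly bonded to C2, the carbonyl carbon of a ketone, and the carbonyl oxygen is O8. The third substituent on C2 is a furan ring, a five-membered ring of four carbons and one oxygen, attached through a ring carbon that is not adjacent to the ring oxygen. The chain of O5, C9, C3, C2 and O8 thus links the two oxygens through three carbons: O5 at one end carries the silicon, and O8 at the other end is bonded to C2 alone. As O8-Si6 forms and O5-Si6 breaks, the trimethylsilyl group passes intact from one oxygen to the other. In the same step, C2-C3 rises to a double bond and C9-O5 rises to a double bond, while O8-C2 drops to a single bond and C3-C9 drops to a single bond. The furan ring has the same bonds on both sides of the drawn reaction. The product, `C[Si:6](C)(C)[O:8]/[C:2](=[CH:3]\[CH:9]=[O:5])c1ccoc1`, is an isomer of the reactant. C2 now bears the silylated oxygen O8, the furan ring and a double bond to C3, and C9 is now an aldehyde carbon, with O5 as its carbonyl oxygen. As drawn, O8 and C9 stand on the same side of the new double bond. Both barriers count from the reactant at its lowest located minimum, at B3LYP-D3(BJ)/def2-SVP, with geometries and harmonic frequencies of that level, as an ideal gas at 298.15 K and 1 atm; in this class one molecule passes through the saddle point. The Gibbs free energy of activation is the electronic barrier plus the changes in zero-point energy and thermal enthalpy, plus the entropy term, which is minus the temperature times the change in entropy. 10.4 kcal/mol in electronic energy, 12.6 kcal/mol in free energy: a correction of +2.2 kcal/mol. The entropy term alone comes to +3.0 kcal/mol: a single molecule keeps its translation and nearly all its rotation on the way to the saddle point. In the 106 reactions counted for this class the median correction is +1.2 kcal/mol, four in five from +0.4 kcal/mol to +2.2 kcal/mol; here it lies at the upper end of that range. For a further reaction of the class: its electronic barrier plus 1.2 kcal/mol, margin 1.0 kcal/mol: enough in at least four of five counted reactions. This reaction's own sum, 11.6 kcal/mol, misses the computed 12.6 kcal/mol by 1.0 kcal/mol: inside the margin.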